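Two bonds change in `c1(ccc(OCc2cc(ccc2)F)cc1)C[N:9]1CC(C)(C)C[C@H]1C(N)=O.C=C[CH2:7][Br:5]>>C=C[CH2:7][N@+:9]1(Cc2ccc(OCc3cccc(F)c3)cc2)CC(C)(C)C[C@H]1C(N)=O.[Br-:5]`: N9-C7 forms and C7-Br5 breaks. As drawn, the step is a displacement of halide from an alkyl halide by a tertiary amine. I read the substrate. It has a five-membered ring, with two methyl groups on one ring carbon and an amide group on another. N9 is a ring atom with three carbon neighbours, and one of them belongs to a substituted benzyl group. Now the other side. In the product N9 has four carbon neighbours and a positive formal charge, and Br5 stands alone as bromide.

One saddle point lies between these two sides. How high is its barrier? In which kind of energy? Counted from which zero? I fix my terms: values are gas-phase electronic energy, measured from the separate molecules, except where stated. Both geometries and energies were taken from OrbMol v2, which is a neural network potential.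

I take the bare electronic energy now. This step has a barrier that comes to 19.1 kcal/mol above the separated molecules, in electronic energy. A single initial conformer stands behind the barrier.

Next, the kind of energy. I go straight to free energy, with its low modes treated after Grimme. That treatment places each vibration between an oscillator and a free rotor, and the softer the vibration, the closer it stands to the rotor. On the scale of free energy (Grimme's treatment of low modes, 298 K, 1 atm), the barrier counted from the isolated molecules is 15.7 kcal/mol higher than in electronic energy. I write down a barrier that comes to 34.8 kcal/mol above the separated molecules, in free energy.

Now the zero. Two partners offer two choices: the molecules apart, or the pair lying together as one minimum. How far apart do those two zeros lie? The electronic barrier is 10.9 kcal/mol higher from the complex of both partners than from the separate molecules. My figure for the pair is a barrier that comes to 30.0 kcal/mol above the complex of both partners, in electronic energy. One entry remains, the same pair in the other kind of energy. There I note a barrier that comes to 30.9 kcal/mol above the partners' complex, in free energy. The potential stands in for ωB97M-V in def2-TZVPD.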